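`CC(=O)C[C:4]1([Cl:6])[N:7]=[N:3]1>>CC(=O)C[C:4][Cl:6].[N:7]#[N:3]`

`COC(=O)OC[C:4]1([Cl:6])[N:7]=[N:3]1>>COC(=O)OC[C:4][Cl:6].[N:7]#[N:3]`

Taken from left to right as drawn, the one reaction is a loss of dinitrogen from a diazirine to a carbene and so is the other.

The two reactions differ in a single group: it is acetyl in the acetyl member and methoxycarbonyloxy in the methoxycarbonyloxy member. Its attachment point is a carbonyl carbon in the acetyl member and an oxygen atom in the methoxycarbonyloxy member, and that oxygen carries the carbonyl carbon with its methoxy end. On the left-hand side of each reaction stands one molecule, built on a three-membered ring of one carbon and two nitrogen atoms. On the right-hand side stand two separate molecules, a carbene and dinitrogen. In both members, the bonds C4-N7 and C4-N3 are present on the left-hand side and gone on the right-hand side, where C4 is the carbene carbon. N7 and N3 are joined by a double bond on the left-hand side and by a triple bond on the right-hand side. The drawing joins no new pair of atoms. The changed group is bonded to a methylene carbon, and that methylene carbon is bonded to C4. On each side of both reactions, the group thus sits one atom removed from C4.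

Reaction energies are ranked with their signs, the more negative being the lower, and not ranked at 1.0 kcal/mol or less apart; the same structures, those optimised in the gas phase, are used in both media; what is compared throughout is the electronic reaction energy at B3LYP-D3(BJ)/def2-SVP; either member's reaction energy is a difference between the separate, relaxed molecules of the two sides: right-hand side less left-hand side.

The acetyl member has a reaction energy of 13.7 kcal/mol in the gas phase, the methoxycarbonyloxy member one of 11.4 kcal/mol; the methoxycarbonyloxy member's reaction energy is the lower of the two, by 2.3 kcal/mol.

Taken in a conductor-like polarizable continuum model of toluene, the reaction energy is 13.0 kcal/mol in the acetyl member's case and 10.4 kcal/mol in the methoxycarbonyloxy member's; the methoxycarbonyloxy member's reaction energy is the lower of the two, by 2.6 kcal/mol.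

The difference, the methoxycarbonyloxy member's reaction energy less the acetyl member's, is what a formal exchange would cost or give: the methoxycarbonyloxy member's reaction forwards together with the acetyl member's backwards.

On going from the gas phase to the conductor-like model of toluene the reaction energy of the acetyl member shifts by -0.7 kcal/mol, the one of the methoxycarbonyloxy member by -1.0 kcal/mol; the difference between the two changes by 0.3 kcal/mol, from -2.3 kcal/mol to -2.6 kcal/mol.

In this class, where 75 pairs of 57 reactions are counted, 0.1 kcal/mol is the median size of a difference's change, 0.9 kcal/mol that of a reaction energy's shift; in eight pairs out of ten the change is 0.3 kcal/mol or less; of 55 pairs with a lower member in the gas phase, that member is still the lower in the conductor-like model of toluene in 54, the other one in none, and the call is too close in 1; that count includes this pair.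

For a pair of the class that was not counted, estimate the difference in the conductor-like model of toluene by the one in the gas phase; eight times out of ten the two lie within 0.3 kcal/mol; the ranking is kept in 54 of 55 ranked pairs; for a single reaction energy the median shift is 0.9 kcal/mol, two times the difference's 0.1 kcal/mol or more; the accuracy of the continuum model is not what these counts test.

In this pair the difference changes by 0.3 kcal/mol, within the rule's 0.3 kcal/mol; and the methoxycarbonyloxy member keeps the lower reaction energy from the gas phase to the conductor-like model of toluene.

How often such an estimate holds was counted on some computed cases of the class; for further cases it may hold less often.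

The gas-phase reaction energies are better taken from ωB97M-V/def2-TZVP, which on the same geometries gives +7.5 kcal/mol for the acetyl member and +5.4 kcal/mol for the methoxycarbonyloxy member.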